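Look first at what the forecaster could see: the structures, the bonds that change, the level, the medium and the question asked. And what could it not see? Any number from the calculation. You start from the same place, so here is the step as drawn: `C[S@:1](=[O:7])[S:9][CH:2](c1ccco1)c1ccco1>>C[S:1][OH:7].c1coc([C:2](c2ccco2)=[S:9])c1`. As drawn, from left to right, this step is a syn elimination of a thiosulfinate over five centres, giving a thiocarbonyl compound and a sulfenic acid.

Read the left side with me. S1 carries a methyl group and O7, and it is bonded to S9. S9 is bonded to C2, and C2 carries H2 and two furan rings. What has to change? H2-O7 forms, H2-C2 breaks and S9-S1 breaks. Meanwhile C2-S9 rises to a double bond and S1-O7 drops to a single bond. On the right you have two molecules: `C[S:1][OH:7]`, which holds S1, O7 and H2, and `[S:9]=[C:2](c1ccco1)c1ccco1`, which holds C2, S9 and both rings. The reacting atoms S1, O7, H2, C2 and S9 form a ring of five atoms at the transition state.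

Now follow the forecaster's reasoning. The forecaster pictured O7 reaching across to pull H2 off C2. What should make that easy? The forecaster reasoned that the weak S9-S1 bond should cost less to cleave. It argued that O7 should be a good intramolecular base. It thought that the two furan rings on C2 should ease the loss of H2 and spread out the new carbon-sulfur double bond. And what should count against the step? The forecaster assumed that the hydrogen transfer should be bent inside the ring. It also expected a carbon-sulfur double bond to be weaker than a carbon-oxygen one. The forecaster judged that the easing factors should outweigh these costs. It guessed a figure for the barrier from that weighing. It pictured H2 roughly midway between C2 and O7 and guessed a length for each of the two bonds to it. The forecaster concluded that bond breaking and bond making should be comparably advanced, so the transition state should lie centrally on the path.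

Now turn to the calculation. How high is the barrier? Unless something else is named, barriers are counted from the minimum at the reactant end of the path and given in electronic energy, in the gas phase, at ωB97M-V/def2-TZVP//B3LYP-D3(BJ)/def2-SVP. For this step the calculation gives a 21.6 kcal/mol barrier above the minimum at the reactant end of the path, in electronic energy at ωB97M-V/def2-TZVP//B3LYP-D3(BJ)/def2-SVP in the gas phase. The blind forecast of 25.0 kcal/mol for the barrier in electronic energy above the minimum at the reactant end of the path at ωB97M-V/def2-TZVP//B3LYP-D3(BJ)/def2-SVP in the gas phase turned out 3.4 kcal/mol too high.

And how do the two ends of the path compare? The step comes with a reaction energy that comes to 6.8 kcal/mol between the minima at the two ends of the path, in electronic energy at ωB97M-V/def2-TZVP//B3LYP-D3(BJ)/def2-SVP in the gas phase.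

Next, what does the saddle point look like? The optimised structure has a single imaginary frequency of 1077i cm-1. Which bonds stretch in that mode? Of the stretching of the three forming and breaking bonds in the imaginary mode, H2-O7 makes up 50%. Of the stretching of the three forming and breaking bonds in the imaginary mode, H2-C2 makes up 50%. Of the stretching of the three forming and breaking bonds in the imaginary mode, S9-S1 makes up 0%.

Take the hydrogen's new partner. On the oxygen side you find H2-O7 measuring 1.28 Å at the transition state, and the path ends with H2-O7 measuring 0.98 Å at the product end of the path. The blind forecast of 1.30 Å for H2-O7 at the transition state turned out 0.02 Å too long, which counts as a hit.

Cross over to the carbon side of the hydrogen. The path opens with H2-C2 measuring 1.11 Å at the reactant end of the path, and the saddle point has H2-C2 measuring 1.32 Å at the transition state. The forecast of 1.40 Å for H2-C2 turned out 0.08 Å too long, which counts as a hit.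

Then comes the sulfur-sulfur link, with S9-S1 measuring 2.25 Å at the reactant end of the path and S9-S1 measuring 2.52 Å at the transition state.

Lengths are one measure, and you now need a second one. For what comes next, by bond order is meant the Wiberg bond order in the IAO basis, by charge the IAO charge, at B3LYP-D3(BJ)/def2-SVP. Start with the two breaking bonds: the bond order of H2-C2 at the transition state, 0.47, and that of S9-S1, 0.47, are about the same. The new bond to oxygen shows H2-O7 with a bond order of 0.40 at the transition state. The two remaining links of the ring have C2-S9 with a bond order of 1.20 and S1-O7 with a bond order of 1.13.

What about charge? On the sulfur that carries the oxygen you go from a charge of 0.96 e on S1 at the reactant end of the path to a charge of 0.76 e on S1 at the transition state. On the oxygen itself you go from a charge of -0.78 e on O7 at the reactant end of the path to a charge of -0.65 e on O7 at the transition state.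

So how far has each bond come at the saddle point? H2-O7 stands at 45% of its change in bond order, and H2-C2 stands at 47% of its change in bond order. S9-S1 stands at 38% of its change in bond order. Look at the two bonds to the hydrogen: at the transition state, H2-C2 and H2-O7 are about equally far along, and along the path H2-C2 and H2-O7 change together. And the path as a whole? Along the path the bonds change in one stage. On average the three forming and breaking bonds stand at 43% of their change in bond order at the transition state. The blind forecast that the transition state would be central holds: this is a central transition state.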